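`CC(C)(C)[C:2]1=[CH:10][C@H:8]2[CH:6]=[CH:5][C@@H:11]1[CH2:1][CH2:7]2`

Two bonds have to break in this step, C8-C7 and C11-C1, and the drawing marks no new bond between atoms that start apart. The step as drawn is `CC(C)(C)[C:2]1=[CH:10][C@H:8]2[CH:6]=[CH:5][C@@H:11]1[CH2:1][CH2:7]2>>CC(C)(C)[c:2]1[cH:10][cH:8][cH:6][cH:5][cH:11]1.[CH2:1]=[CH2:7]`.

In the reactant, `CC(C)(C)[C:2]1=[CH:10][C@H:8]2[CH:6]=[CH:5][C@@H:11]1[CH2:1][CH2:7]2`, six carbons form a ring: C2, C10, C8, C6, C5 and C11. Its double bonds are C10-C2 and C5-C6. C2 carries the tert-butyl group, which stays on C2 on both sides of the arrow. C8 and C11 stand opposite each other in the ring, and the two-carbon bridge joins them, with C1 on C11 and C7 on C8. C5, C6, C8, C10 and C11 each carry one hydrogen on both sides of the arrow, and no hydrogen moves. Cutting both bridge bonds sets C1 and C7 free as ethene, `[CH2:1]=[CH2:7]`, in which C1-C7 rises to a double bond. The six-membered ring remains as the ring of tert-butylbenzene, `CC(C)(C)c1ccccc1`.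

As drawn, from left to right, this step is a retro-Diels-Alder loss of an alkene from a bicyclooctadiene to an arene.

Energies and bond orders come next, and with them their terms. Unless something else is named, an energy here is an electronic energy at B3LYP-D3(BJ)/def2-SVP in the gas phase, and a barrier is counted from the minimum at the reactant end of the path. By bond order is meant the Wiberg bond order in the IAO basis, by charge the IAO charge.

The bonds to look at on the way from the reactant end are the two bridge bonds, C8-C7 and C11-C1. 25% into the stretch of the path in which the bonds change, the electronic energy at B3LYP-D3(BJ)/def2-SVP in the gas phase stands at 24.0 kcal/mol above the minimum at the reactant end of the path; C8-C7 is 1.92 Å long (bond order 0.72), C11-C1 is 1.92 Å long (0.72).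

Somewhere along this stretch the path reaches its saddle point. Where does the transition state lie? The transition state lies at 44% of the stretch of the path in which the bonds change.

How high is that saddle point? The calculation gives a barrier of 30.3 kcal/mol in electronic energy above the minimum at the reactant end of the path at B3LYP-D3(BJ)/def2-SVP in the gas phase. Beside it stands a barrier of 36.7 kcal/mol in electronic energy above the minimum at the reactant end of the path at ωB97M-V/def2-TZVP//B3LYP-D3(BJ)/def2-SVP in the gas phase.

How far have the bond changes come at that point? Judged by how far the bond changes have come at the transition state, 51% on average (under 40% early, over 60% late), the transition state is central; the per cent of the stretch says where it lies on the way, which is another measure.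

C8 and C11 each hold one bridge bond. Do C8-C7 and C11-C1 change together, or one after the other? Along the path C8-C7 and C11-C1 change together.

Past the saddle point, the atoms to look at are C1 and C7 with their partners C11 and C8. 73% into the stretch of the path in which the bonds change, the electronic energy at B3LYP-D3(BJ)/def2-SVP in the gas phase stands at 20.7 kcal/mol above the minimum at the reactant end of the path; C8-C7 is 2.39 Å long (bond order 0.15), C11-C1 is 2.39 Å long (0.15). The point at 73% of that stretch is not the path's end: its energy stands 25.8 kcal/mol above the minimum at the product end of the path. The step as a whole comes out with a -5.1 kcal/mol reaction energy in electronic energy between the minima at the two ends of the path at B3LYP-D3(BJ)/def2-SVP in the gas phase.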